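The question: how do the two ways of adding the alkyne `C#CCOC(F)(F)F` across the azide `[N-]=[N+]=Nc1cccc(F)c1` compare at their transition states and in their barriers?

In the labelled azide `Fc1cccc([N:4]=[N+:6]=[N-:2])c1`, N4 carries the fluorophenyl ring, with the fluorine meta to the azide group. N6 is the central nitrogen and bears the formal positive charge, and N2 is the terminal nitrogen and bears the formal negative charge. In the labelled alkyne `FC(F)(F)OC[C:7]#[CH:9]`, C9 is the terminal carbon and carries a hydrogen, while C7 carries the methylene of the trifluoromethoxymethyl group.

Two bonds form on each path, and the paths differ in which atoms they pair. The path with the substituted carbon at the terminal nitrogen, `Fc1cccc([N:4]=[N+:6]=[N-:2])c1.FC(F)(F)OC[C:7]#[CH:9]>>Fc1cccc(-[n:4]2[n:6][n:2][c:7](COC(F)(F)F)[cH:9]2)c1`, forms N4-C9 and N2-C7 and gives `Fc1cccc(-n2cc(COC(F)(F)F)nn2)c1`. The path with the substituted carbon at the substituted nitrogen, `Fc1cccc([N:4]=[N+:6]=[N-:2])c1.FC(F)(F)OC[C:7]#[CH:9]>>Fc1cccc(-[n:4]2[n:6][n:2][cH:9][c:7]2COC(F)(F)F)c1`, forms N4-C7 and N2-C9 and gives `Fc1cccc(-[n:4]2[n:6][n:2][cH:9][c:7]2COC(F)(F)F)c1`. Either product has a five-membered triazole ring. Where N4-C9 forms, C9 lies between N4 and C7 in the ring, and the aryl ring and the methylene stand apart. Where N4-C7 forms, these two groups stand on neighbouring ring atoms.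

The forecaster reasoned that the path with the substituted carbon at the terminal nitrogen would keep the aryl ring and the methylene apart. It reasoned that the rival path would bring these groups side by side and force a more twisted approach. The forecaster judged that the weak polarization of the alkyne would leave this preference in place. The forecaster expected that the path with the substituted carbon at the terminal nitrogen would have the lower barrier.

Unless the sentence names something else, read every energy as electronic energy at ωB97M-V/def2-TZVP on geometries from B3LYP-D3(BJ)/def2-SVP in the gas phase and every barrier as measured from the separated molecules. The blind forecast that the substituted carbon at terminal nitrogen path would have the lower barrier does not hold: the barrier in electronic energy above the separated molecules at ωB97M-V/def2-TZVP//B3LYP-D3(BJ)/def2-SVP in the gas phase on the substituted carbon at terminal nitrogen path, 18.1 kcal/mol, and that on the substituted carbon at substituted nitrogen path, 18.3 kcal/mol, are about the same.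

The transition states come next, beginning with the path that has the substituted carbon at the terminal nitrogen. N4-C9 at the transition state of the substituted carbon at terminal nitrogen path, 2.19 Å, and N2-C7, 2.17 Å, are about the same. The bond orders are of Wiberg's kind, in the IAO basis, at B3LYP-D3(BJ)/def2-SVP. In these terms, N4-C9 has covered 22% of the way to its product bond order at the transition state of the substituted carbon at terminal nitrogen path, and N2-C7 has covered 22% of the way to its product bond order. N2-C7 and N4-C9 are about equally far along at the transition state of the substituted carbon at terminal nitrogen path.

On the path with the substituted carbon at the substituted nitrogen, N4 meets C7 and N2 meets C9, and N4-C7 at the transition state of the substituted carbon at substituted nitrogen path, 2.26 Å, is longer than N2-C9, 2.07 Å. Read as bond orders, N4-C7 has covered 20% of the way to its product bond order at the transition state of the substituted carbon at substituted nitrogen path, and N2-C9 has covered 26% of the way to its product bond order. The transition state is early in both paths.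

Set side by side, the barrier in electronic energy above the separated molecules at ωB97M-V/def2-TZVP//B3LYP-D3(BJ)/def2-SVP in the gas phase of the substituted carbon at substituted nitrogen path and that of the substituted carbon at terminal nitrogen path lie 0.2 kcal/mol apart, which counts as about the same. The substituted carbon at terminal nitrogen path and the substituted carbon at substituted nitrogen path lie too close to name a winner.

At the product end of the two paths, the reaction energy in electronic energy between the separate, relaxed molecules of the two sides at ωB97M-V/def2-TZVP//B3LYP-D3(BJ)/def2-SVP in the gas phase on the substituted carbon at terminal nitrogen path, -74.3 kcal/mol, and that on the substituted carbon at substituted nitrogen path, -73.3 kcal/mol, are about the same.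

The same two saddle points can also be read at the level of their geometries, where the barrier in electronic energy above the separated molecules at B3LYP-D3(BJ)/def2-SVP in the gas phase on the substituted carbon at terminal nitrogen path, 12.3 kcal/mol, and that on the substituted carbon at substituted nitrogen path, 11.8 kcal/mol, are about the same.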